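The task is to follow the step drawn below from the reactant to the products and to say which bonds change, how they change and how high the barrier is. The reactant is `C[S@@:1](=[O:2])[C@@:5]1(Cc2ccccc2)CC[CH2:3]1`. Its ring has four carbon atoms. The sulfur atom S1 carries a methyl group and the doubly bonded oxygen O2, and it is bonded to C5. C5 is a ring carbon that also carries a benzyl group. Next to C5 in the ring stands C3, a methylene carbon, and one of its two hydrogens is named H3. The whole step is `C[S@@:1](=[O:2])[C@@:5]1(Cc2ccccc2)CC[CH2:3]1>>C[S:1][OH:2].c1ccc(C[C:5]2=[CH:3]CC2)cc1`. The step drawn here, read from left to right, is a sulfoxide syn elimination. In the drawing, H3-O2 forms, H3-C3 breaks and C5-S1 breaks. Between C3 and C5 the drawing has a single bond on the left and a double bond on the right, so C3-C5 rises to a double bond, while S1-O2 drops from a double to a single bond. In `C[S:1][OH:2]` the methyl group and O2 remain on S1, and the former H3 now stands on O2. The benzyl group remains on C5 in `C1=C(Cc2ccccc2)CC1`. The ring of `C1=C(Cc2ccccc2)CC1` has four carbon atoms as well.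

For the energies that come, the level is B3LYP-D3(BJ)/def2-SVP in the gas phase, the energies are given in electronic energy and a barrier is counted from the minimum at the reactant end of the path, unless something else is named. Charges are IAO charges and bond orders are Wiberg bond orders in the IAO basis. The atoms to look at along the path are H3, C3 and O2, and also C5 and S1. The point at 50% of the stretch of the path in which the bonds change has an electronic energy at B3LYP-D3(BJ)/def2-SVP in the gas phase of 25.5 kcal/mol above the minimum at the reactant end of the path, with 1.44 Å for H3-O2 (bond order 0.25), 1.19 Å for H3-C3 (0.65), 2.46 Å for C5-S1 (0.44). Where on the path does the transition state lie? The transition state lies at 55% of the stretch of the path in which the bonds change. How far have the forming and breaking bonds come at the transition state? The three forming and breaking bonds have made 53% of their change in bond order at the transition state, on average: by that measure (under 40% early, over 60% late) it is central; where it lies on the way, in per cent of the stretch, is another measure. How high is the barrier? The calculation gives a barrier of 26.9 kcal/mol in electronic energy above the minimum at the reactant end of the path at B3LYP-D3(BJ)/def2-SVP in the gas phase. Beside it stands a barrier of 39.2 kcal/mol in electronic energy above the minimum at the reactant end of the path at ωB97M-V/def2-TZVP//B3LYP-D3(BJ)/def2-SVP in the gas phase. The path has a single stage. Do H3-C3 and H3-O2 change together or one after the other? Along the path H3-C3 and H3-O2 change together. Which of the two is further along at the transition state? At the transition state, H3-C3 and H3-O2 are about equally far along. At what point of the stretch has C5-S1 made half of its change? C5-S1 has made half of its change by 52% of the stretch of the path in which the bonds change.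

The three bonds H3-O2, H3-C3 and C5-S1 are the ones to look at once more. The point at 100% of the stretch of the path in which the bonds change has an electronic energy at B3LYP-D3(BJ)/def2-SVP in the gas phase of 13.8 kcal/mol above the minimum at the reactant end of the path, with 0.99 Å for H3-O2 (bond order 0.78), 1.89 Å for H3-C3 (0.07), 2.84 Å for C5-S1 (0.06). The path goes on beyond the point at 100% of that stretch: the energy there is still 5.7 kcal/mol above the minimum at the product end of the path. The step comes out with a reaction energy of 8.1 kcal/mol in electronic energy between the minima at the two ends of the path at B3LYP-D3(BJ)/def2-SVP in the gas phase. A basis as small as def2-SVP describes oxidised sulfur poorly. This step's reaction energy is better taken from ωB97M-V/def2-TZVP, which on the same geometries gives +16.6 kcal/mol.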